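The ring to watch has five atoms, three nitrogens and two carbons, and this is the reaction that closes it: `C/[N:3]=[N+:2](\C)[N-:9]C1CC1.C[CH:7]=[CH2:4]>>C[N:3]1[N:2](C)[N:9](C2CC2)[C@H:7](C)[CH2:4]1`. As drawn, from left to right, this step is a 1,3-dipolar cycloaddition of an azimine to an alkene.

On the left, the chain runs N3, N2, N9. N2 carries the positive charge and a methyl group, N9 carries the negative charge and the cyclopropyl group, and N3 has the other methyl group. In the alkene, C4 is the methylene end and C7 is the carbon with the methyl group on it. Reading across the arrow, N3-C4 and N9-C7 are the two new bonds. N3-N2 drops to a single bond, and C4-C7 drops to a single bond. The saddle point between the two sides is the exo one.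

As somebody deciding whether to set this up, I have a few plain questions. How high is the climb to that saddle point? How much does the figure move when a different method prices the same structures? How much does it move in a solvent? And how much energy does the step hand back at the end?

A barrier is a figure with conditions attached. Those conditions come first: what follows is electronic energy at ωB97M-V/def2-TZVP on geometries from B3LYP-D3(BJ)/def2-SVP in the gas phase, with each barrier counted from the separated molecules, wherever nothing else is named. The climb to the exo saddle point comes out as a barrier of 10.1 kcal/mol at ωB97M-V/def2-TZVP//B3LYP-D3(BJ)/def2-SVP in the gas phase, in electronic energy, above the separated molecules.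

Now I keep the structures untouched and change only the method that prices them. With the saddle point and the minima on both sides kept as optimised at B3LYP-D3(BJ)/def2-SVP, the barrier in electronic energy above the separated molecules in the gas phase comes to 5.1 kcal/mol at B3LYP-D3(BJ)/def2-SVP, 7.3 kcal/mol at M06-2X/6-311+G(d,p), 4.0 kcal/mol at PBE0-D3(BJ)/def2-SVP, 7.3 kcal/mol at ωB97X-D/def2-SVP and 10.1 kcal/mol at ωB97M-V/def2-TZVP. The method that built the geometries serves as my reference for three comparisons. To start with, from B3LYP-D3(BJ)/def2-SVP to M06-2X/6-311+G(d,p)//B3LYP-D3(BJ)/def2-SVP the barrier, counted from the separated molecules, rises by 2.2 kcal/mol; both barriers are in electronic energy in the gas phase. Next in line, from B3LYP-D3(BJ)/def2-SVP to PBE0-D3(BJ)/def2-SVP//B3LYP-D3(BJ)/def2-SVP the barrier, counted from the separated molecules, falls by 1.1 kcal/mol; both barriers are in electronic energy in the gas phase. And for the third, from B3LYP-D3(BJ)/def2-SVP to ωB97X-D/def2-SVP//B3LYP-D3(BJ)/def2-SVP the barrier, counted from the separated molecules, rises by 2.2 kcal/mol; both barriers are in electronic energy in the gas phase.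

Then come the surroundings, with two solvents and two continuum models for each. For the first solvent, the barrier, counted from the separated molecules, rises by 2.5 kcal/mol on the way from the gas phase into a conductor-like polarizable continuum model of toluene, at B3LYP-D3(BJ)/def2-SVP, in electronic energy, and the barrier, counted from the separated molecules, rises by 1.6 kcal/mol on the way from the gas phase into the SMD (solvation model based on density) continuum model of toluene, at B3LYP-D3(BJ)/def2-SVP, in electronic energy. The second solvent brings its own pair: the barrier, counted from the separated molecules, rises by 4.5 kcal/mol on the way from the gas phase into a conductor-like polarizable continuum model of acetonitrile, at B3LYP-D3(BJ)/def2-SVP, in electronic energy, and the barrier, counted from the separated molecules, rises by 3.9 kcal/mol on the way from the gas phase into the SMD (solvation model based on density) continuum model of acetonitrile, at B3LYP-D3(BJ)/def2-SVP, in electronic energy.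

That leaves the question of where the step leads. The step shows a reaction energy of -29.2 kcal/mol at B3LYP-D3(BJ)/def2-SVP in the gas phase, in electronic energy, between the minima at the two ends of the path. It has a reaction energy of -34.8 kcal/mol at ωB97M-V/def2-TZVP//B3LYP-D3(BJ)/def2-SVP in the gas phase, in electronic energy, between the minima at the two ends of the path.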